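How high is the barrier for `C/C(c1cccnc1)=[C:5]1\[CH2:9][C:7](=O)[O:4]1>>CC(c1cccnc1)=[C:5]=[CH2:9].O=[C:7]=[O:4]`, and what does its transition state look like?

The forecaster reasoned that a four-membered lactone ring should come apart through two of its single bonds, one carbon-carbon and one carbon-oxygen. We start in the same place, with the drawing alone. As drawn, from left to right, this step is a loss of carbon dioxide from a 4-alkylidene beta-lactone to an allene.

Let us walk round the ring. It holds C5, C9, C7 and O4. C5 carries an exocyclic double bond to a carbon that bears a methyl group and a pyridyl ring. C9 is a methylene, and C7 is the carbonyl carbon, bonded to O4. Two bonds break, C9-C7 and O4-C5. C9-C5 rises to a double bond in the allene, and C7-O4 rises to a double bond in carbon dioxide.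

With only that in hand, what would someone reason next? The forecaster argued, mistakenly, that the electron deficiency developing at C5 would be shared with the aryl-substituted alkene, whose π bond is in fact orthogonal to the emptying orbital and cannot conjugate with it. It expected C9 to take on negative character that could spread into the same alkene and the pyridyl group. It thought O4 and the carbonyl oxygen could hold charge as a carboxylate. The forecaster expected both ring bonds to be strongly stretched at the saddle. It reasoned that the carbon-oxygen bond should be the more advanced because it would be the weaker and more polar one, but it was mistaken about the strength: this vinylic bond, though more polar, is the stronger of the two. The forecaster pictured the saddle in the middle of the path. The forecaster reasoned that the barrier should stay beneath the strength of either bond alone.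

That leaves three things to look up: the barrier, the two lengths and the place of the saddle on the path.

Take the height. Energies need a convention, and here it is this: what follows is free energy (harmonic, 1 M) at ωB97M-V/def2-TZVP on geometries from B3LYP-D3(BJ)/def2-SVP in the gas phase wherever nothing else is named, with each barrier counted from the minimum at the reactant end of the path. The calculation gives a barrier of 48.2 kcal/mol in free energy (harmonic, 1 M) above the minimum at the reactant end of the path at ωB97M-V/def2-TZVP//B3LYP-D3(BJ)/def2-SVP in the gas phase. The blind forecast of 38.0 kcal/mol for the barrier in free energy (harmonic, 1 M) above the minimum at the reactant end of the path at ωB97M-V/def2-TZVP//B3LYP-D3(BJ)/def2-SVP in the gas phase was 10.2 kcal/mol too low. The step as a whole comes with a reaction energy in free energy (harmonic, 1 M) between the minima at the two ends of the path at ωB97M-V/def2-TZVP//B3LYP-D3(BJ)/def2-SVP in the gas phase that comes to -9.6 kcal/mol.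

Now the geometry, one breaking bond at a time. Along the carbon-carbon bond, the path goes from C9-C7 measuring 1.53 Å at the reactant end of the path to C9-C7 measuring 1.78 Å at the transition state. The forecast of 2.05 Å for C9-C7 was 0.27 Å too long. The carbon-oxygen bond is the other one to read, with O4-C5 measuring 1.41 Å at the reactant end of the path and then O4-C5 measuring 2.22 Å at the transition state. The forecast of 2.15 Å for O4-C5 was 0.07 Å too short, which counts as a hit.

What motion carries the molecule across the saddle? The optimised saddle structure has a single imaginary frequency of 754i cm-1. Of the stretching of the two breaking bonds in the imaginary mode, C9-C7 makes up 66%.

There remains the place of the saddle on the path, and for that we need a measure of how far each bond has changed. Here, bond orders are Wiberg bond orders in the IAO basis and charges are IAO charges, at B3LYP-D3(BJ)/def2-SVP. The two breaking bonds show C9-C7 with a bond order of 0.56 at the transition state and O4-C5 with a bond order of 0.17. Beside them stand C9-C5 with a bond order of 1.31 and C7-O4 with a bond order of 1.48. Put as progress, C9-C7 stands at 40% of its change in bond order, and O4-C5 stands at 82% of its change in bond order. On average the two breaking bonds stand at 61% of their change in bond order. The blind forecast that the transition state would be central does not hold: this is a late transition state.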